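Seeing the open chain `[H]/[N:6]=[CH:5]\[CH:9]=[C:1]=O` beside the bicyclic `O=[C:1]1[CH:9]2[NH:6][CH:5]12`, the forecaster thought at once of what the change of skeleton should cost. The drawn structures show the task plainly. C1 is the carbonyl carbon of the chain and C5 is the carbon of the imine group; the C5-C1 bond forms. N6 is the imine nitrogen and C9 is the carbon between C5 and C1; the C9-N6 bond forms. No bond of the heavy-atom framework breaks. In the product a three-membered ring that carries the carbonyl group and a three-membered ring that contains the nitrogen share one edge, the bond between C5 and C9.

The forecaster reasoned that the tight angles of such a bicycle would outweigh whatever the polarity of the chain ends might offer. It reasoned that a planar, delocalised chain should be a comfortable starting point, so that the conversion was expected to cost a great deal of energy. From that the forecaster inferred a transition state that should lie late on the path and should look like the product. Both new contacts were therefore expected to be short at the saddle point. The forecaster argued that the bond to nitrogen should be the shorter of the two, since nitrogen was thought to be the smaller atom and its lone pair was expected to reach C9 readily. The barrier was expected to lie above what cyclisations of this kind usually ask for, because the forecaster assumed that the cost of the product's skeleton would already be paid at the saddle point.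

The calculation can be followed in the same sequence, beginning with the geometry. On the form of the path, the path runs in one stage. The optimised saddle point has a C5-C1 distance of 1.63 Å at the transition state, which can be set against a C5-C1 distance of 1.47 Å at the product end of the path. For this carbon-carbon contact, the blind forecast of 1.85 Å for C5-C1 at the transition state came out 0.22 Å too long. The second contact is the one between carbon and nitrogen. Here the saddle point shows a C9-N6 distance of 2.03 Å, and the closed ring has a C9-N6 distance of 1.45 Å at the product end of the path. The blind forecast of 1.78 Å for C9-N6 at the transition state came out 0.25 Å too short.

Lengths alone do not say how much bonding has been established, and bond orders are the next quantity to consult. A word on definitions is needed: charges are IAO charges and bond orders are Wiberg bond orders in the IAO basis, at B3LYP-D3(BJ)/def2-SVP. In these terms, the bond order of C9-N6 at the transition state, 0.49, is smaller than that of C5-C1, 0.68. Expressed as progress toward the product, C5-C1 has covered 67% of the way to its product bond order at the transition state, whereas C9-N6 has covered 45% of the way to its product bond order. The computed measure of how evenly the bonds change is a synchronicity of 0.81 at the transition state. The bonds of the original chain also respond: the analysis finds C9-C1 with a bond order of 1.38 at the transition state, C5-C9 with a bond order of 0.76 and C5-N6 with a bond order of 1.40. The question of where the saddle point lies between the two minima rests on the forming bonds, and on average the two forming bonds stand at 56% of their change in bond order. Regarding that location, the blind forecast that the transition state would be late does not hold: the saddle point is central.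

The charges on the two chain ends can be read in pairs. C1 carries a charge of 0.45 e on C1 at the reactant end of the path and a charge of 0.34 e on C1 at the transition state. N6 carries a charge of -0.42 e on N6 at the reactant end of the path and a charge of -0.33 e on N6 at the transition state.

What remains is the energy, and its convention has to be fixed beforehand: the level is ωB97M-V/def2-TZVP//B3LYP-D3(BJ)/def2-SVP in the gas phase and the energies are given in electronic energy, unless something else is named; a barrier is counted from the minimum at the reactant end of the path. Between open chain and bicycle the calculation finds a reaction energy of 43.3 kcal/mol in electronic energy between the minima at the two ends of the path at ωB97M-V/def2-TZVP//B3LYP-D3(BJ)/def2-SVP in the gas phase. For the climb to the saddle point three functionals were applied to the same geometries. One of them yields an 81.8 kcal/mol barrier in electronic energy above the minimum at the reactant end of the path at B3LYP-D3(BJ)/def2-SVP in the gas phase. Another yields a 79.9 kcal/mol barrier in electronic energy above the minimum at the reactant end of the path at M06-2X/def2-TZVP//B3LYP-D3(BJ)/def2-SVP in the gas phase. The reference treatment of this discussion returns an 80.7 kcal/mol barrier in electronic energy above the minimum at the reactant end of the path at ωB97M-V/def2-TZVP//B3LYP-D3(BJ)/def2-SVP in the gas phase. Against this value, the blind forecast of 60.0 kcal/mol for the barrier in electronic energy above the minimum at the reactant end of the path at ωB97M-V/def2-TZVP//B3LYP-D3(BJ)/def2-SVP in the gas phase came out 20.7 kcal/mol too low.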